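`CS/[CH:4]=[CH:6]/[CH2:9][O:8][CH:7]=[CH2:3]>>CS[C@H:4]([CH2:3][CH:7]=[O:8])[CH:6]=[CH2:9]`

`CC(C)(C)/[CH:4]=[CH:6]/[CH2:9][O:8][CH:7]=[CH2:3]>>CC(C)(C)[C@@H:4]([CH2:3][CH:7]=[O:8])[CH:6]=[CH2:9]`

The two reactions drawn here belong to one class: read from left to right, each is a Claisen-type [3,3]-sigmatropic rearrangement of an allyl vinyl or allyl aryl ether, sulfide or amine.

A single group separates the two reactants: C4 bears a methylthio group in the methylthio member and a tert-butyl group in the tert-butyl member, attached through its sulfur atom in one case and through its quaternary carbon in the other. The rest of the two structures is identical. Each reactant is an ether whose oxygen, O8, links two units: a vinyl unit, with C7 double-bonded to the terminal methylene C3, and an allyl unit, with the methylene C9 on O8 and C6 double-bonded to C4. The reacting atoms make up a chain of six, running C3, C7, O8, C9, C6, C4. In both members C3-C4 forms and O8-C9 breaks in the same step. C7-O8 rises to a double bond, as does C9-C6, while C3-C7 and C6-C4 each drop to a single bond. The varied group stands directly on an atom that gains a bond: C4 is one end of the new C3-C4 bond and keeps the group. Each product is an aldehyde, with O8 as the carbonyl oxygen on C7 and the methylene C3 joining C7 to C4. In the product, C4 is a stereocentre carrying one hydrogen, the varied group, C3 and a vinyl unit, C6 double-bonded to the terminal methylene C9.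

Both members' barriers are counted from the reactant at its lowest located minimum; one set of geometries, from the gas phase, serves both media; the kind of energy and the level stay the same throughout: electronic energy, at B3LYP-D3(BJ)/def2-SVP; a gap is called only where it is larger than 1.0 kcal/mol.

In the gas phase the barrier is 27.2 kcal/mol for the methylthio member and 28.8 kcal/mol for the tert-butyl member, a gap of 1.6 kcal/mol with the methylthio member as the lower.

The methylthio member comes to a barrier of 25.1 kcal/mol in a conductor-like polarizable continuum model of acetonitrile, the tert-butyl member to one of 27.2 kcal/mol: the methylthio member has the lower barrier, by 2.1 kcal/mol.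

Between the gas phase and the conductor-like model of acetonitrile the two barriers move by -2.1 kcal/mol (the methylthio member) and -1.6 kcal/mol (the tert-butyl member); the gap between the two, counted as the tert-butyl member's barrier less the methylthio member's, changes from +1.6 kcal/mol to +2.1 kcal/mol, by 0.5 kcal/mol.

Over 1,479 counted pairs, made of 1,517 reactions of this class, the same change of medium moves a barrier by 1.3 kcal/mol in the median and a pair's gap by 0.4 kcal/mol, sizes without sign; eight of ten gaps move by 1.0 kcal/mol or less; where the gap is called in the gas phase, in 855 pairs, the order holds in the conductor-like model of acetonitrile in 730, turns in 1 and is too close to call in 124; this pair is among those counted.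

Where a further pair of the class comes in, the gap in the conductor-like model of acetonitrile is usually found within 1.0 kcal/mol of the gap in the gas phase; against a gap's 0.4 kcal/mol, a barrier's own median move is 1.3 kcal/mol: twice as much or more; how true the continuum model is lies outside these numbers.

For this pair the gap's move is 0.5 kcal/mol: within the 1.0 kcal/mol that covers eight cases of ten; and the order stands: the lower barrier is the methylthio member's in the gas phase and in the conductor-like model of acetonitrile.

How often such an estimate holds was counted on some computed cases of the class; for further cases it may hold less often.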